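`CC[N+:4](=[CH2:1])[O-:3].FC(F)[C:5]#[CH:9]>>CC[N:4]1[CH2:1][C:5](C(F)F)=[CH:9][O:3]1`

`COC(=O)C[N+:4](=[CH2:1])[O-:3].FC(F)[C:5]#[CH:9]>>COC(=O)C[N:4]1[CH2:1][C:5](C(F)F)=[CH:9][O:3]1`

The pair shown is made of two reactions of a single class: from left to right as drawn, a 1,3-dipolar cycloaddition of a nitrone to an alkyne each time.

One change separates the two: the group on N4 is ethyl in the ethyl member and (methoxycarbonyl)methyl in the (methoxycarbonyl)methyl member. The left-hand side of each reaction holds two separate molecules. One is the nitrone: N4 carries a formal plus charge and is double-bonded to the methylene carbon C1 and single-bonded to O3, which carries a formal minus charge. The other, identical in both members, is a terminal alkyne with C5 triple-bonded to C9 and a difluoromethyl group on C5.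

The right-hand side of each reaction holds one uncharged molecule, with a five-membered ring running N4, C1, C5, C9, O3 and back to N4. Two bonds form, C1-C5 and O3-C9. C1-N4 drops to a single bond. C5-C9, triple on the left, is a double bond on the right. No pair of bonded atoms comes apart.

The changed group is bonded to N4 on each side, directly on an atom whose bonds change. In the (methoxycarbonyl)methyl member, the ester group stands one carbon away from N4.

A difference of 1.0 kcal/mol or less is too close to call; above that, the lower reaction energy is the more negative or less positive one; the four reaction energies are computed at B3LYP-D3(BJ)/def2-SVP for the gas phase; a reaction energy is, for both members, the difference between the separate, relaxed molecules of the two sides, left-hand side subtracted from right-hand side; the four numbers rest on the structures optimised at B3LYP-D3(BJ)/def2-SVP, on which the harmonic frequencies are computed at the same level; the conditions behind a free energy are an ideal gas at 1 atm for each molecule, and 298.15 K; two molecules end as one in both reactions: translation and rotation are given up for vibration, a loss of entropy that the free energy counts and the electronic energy does not.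

For the reaction energy in electronic energy the calculation returns -56.0 kcal/mol for the ethyl member and -60.7 kcal/mol for the (methoxycarbonyl)methyl member, so that the (methoxycarbonyl)methyl member lies 4.7 kcal/mol lower.

In free energy, -38.8 kcal/mol is computed as the reaction energy of the ethyl member, -42.2 kcal/mol as that of the (methoxycarbonyl)methyl member: the (methoxycarbonyl)methyl member is lower in reaction energy by 3.4 kcal/mol.

The difference, the (methoxycarbonyl)methyl member's reaction energy less the ethyl member's, is what a formal exchange would cost or give: the (methoxycarbonyl)methyl member's reaction forwards together with the ethyl member's backwards.

The step from electronic energy to free energy changes the reaction energy of the ethyl member by +17.2 kcal/mol and that of the (methoxycarbonyl)methyl member by +18.5 kcal/mol; that takes the difference from -4.7 kcal/mol to -3.4 kcal/mol: a change of 1.3 kcal/mol.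

For this class the count runs over 299 pairs, which draw on 305 reactions: this change of the kind of energy shifts a reaction energy by 16.8 kcal/mol and the difference within a pair by 0.5 kcal/mol, median sizes; in eight pairs out of ten the difference changes by at most 1.1 kcal/mol; 191 pairs can be ranked in electronic energy, and in free energy the ranking is unchanged in 175, reversed in none and lost, as too close, in 16; that count includes this pair.

For one more pair from the class, take the difference in free energy to be its value in electronic energy: within 1.1 kcal/mol of that value eight times out of ten; the lower member stays the lower in 175 of 191 pairs that can be ranked; one reaction energy alone shifts by 16.8 kcal/mol in the median, at least double the 0.5 kcal/mol of a difference; what is measured is the change of the kind of energy, not the error of the harmonic treatment.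

The rule, applied to this pair, misses by 1.3 kcal/mol, outside the 1.1 kcal/mol allowed; in electronic energy as in free energy, the lower reaction energy belongs to the (methoxycarbonyl)methyl member.

How often such an estimate holds was counted on some computed cases of the class; for further cases it may hold less often.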